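I make molecules, so I start from the drawing: `[CH:9]#[N+:5][NH-:8].C[C:7](C)=[S:1]>>C[C:7]1(C)[NH:8][N:5]=[CH:9][S:1]1`. Look at what sits on the reacting atoms. C9 and N8 each carry one hydrogen and nothing else beyond their link to N5, which stands between them. As drawn, N5 bears a formal positive charge and N8 a formal negative one. On the other molecule, C7 carries two methyl groups and is double-bonded to S1, and S1 has no other neighbour.

As drawn, from left to right, this step is a 1,3-dipolar cycloaddition of a nitrile imine to a thiocarbonyl group. Partner A is `[CH:9]#[N+:5][NH-:8]`, which bears N5, N8 and C9, and partner B is `C[C:7](C)=[S:1]`, which bears S1 and C7.

Two bonds form, C9-S1 and N8-C7, and the product is a five-membered ring. S1-C7 drops to a single bond. C9-N5 is drawn triple on the left and double on the right. That leaves plain questions for the saddle point. How long are the new bonds there? Does one of them get going ahead of the other? Where between the two ends of the path does the saddle point lie?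

Start with the distances. The saddle point shows lengths of 2.62 Å for C9-S1 and 2.51 Å for N8-C7 at the transition state. The finished ring has C9-S1 at 1.78 Å at the product end of the path and N8-C7 at 1.48 Å.

To judge progress, a word on the measures: charges are IAO charges and bond orders are Wiberg bond orders in the IAO basis, at B3LYP-D3(BJ)/def2-SVP. The bond order of C9-S1 at the transition state, 0.20, and that of N8-C7, 0.18, are about the same. At the transition state, C9-S1 and N8-C7 are about equally far along. The two forming bonds have made 18% of their change in bond order on average at the transition state, and the saddle point is early. The bonds already present stand at a C9-N5 bond order of 2.21 at the transition state, an S1-C7 bond order of 1.67 and an N5-N8 bond order of 1.48.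

Which partner gives up electrons on the way in? Partner A has given up 0.08 e of charge at the transition state, and partner B has taken up 0.08 e of charge at the transition state.

Now the energies, and energies are given in electronic energy at ωB97M-V/def2-TZVP//B3LYP-D3(BJ)/def2-SVP in the gas phase, unless something else is named, and a barrier is counted from the separated molecules. How high is the climb? The calculation gives a barrier of -0.3 kcal/mol in electronic energy above the separated molecules at ωB97M-V/def2-TZVP//B3LYP-D3(BJ)/def2-SVP in the gas phase. Next to it stands a barrier of 5.0 kcal/mol in electronic energy above the complex of the two partners at ωB97M-V/def2-TZVP//B3LYP-D3(BJ)/def2-SVP in the gas phase. Counted from the separated molecules this barrier is negative: the two first bind to a complex 5.3 kcal/mol below them, and the saddle point still lies below where they started.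

What does it cost to bend each partner into shape? The electronic distortion energy of partner A at B3LYP-D3(BJ)/def2-SVP in the gas phase, 5.5 kcal/mol, is larger than that of partner B, 2.3 kcal/mol. Against that cost stands an electronic interaction energy of -11.2 kcal/mol between the two distorted partners at the transition state at B3LYP-D3(BJ)/def2-SVP in the gas phase.

Where does the step end? In the calculation it ends at a -66.4 kcal/mol reaction energy in electronic energy between the separate, relaxed molecules of the two sides at ωB97M-V/def2-TZVP//B3LYP-D3(BJ)/def2-SVP in the gas phase.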